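Which bonds change between which atoms in the step `O[C:1](O)=[O:6].C=CC(O)[CH3:5]>>C=CC(O)[CH2:5][C:1](O)(O)[OH:6]`, and how far is its barrier corrected? In carbonic acid, `[O:6]=[C:1](O)O`, C1 bears two hydroxyl groups and is doubly bonded to O6. In the alcohol `C=CC([CH3:5])O`, C5 is the methyl carbon: it bears three hydrogens, H5 among them, and is bonded to a carbon that carries a hydroxyl group and a vinyl group. The steps classed with this one are steps that start from two molecules, taken from a public data set and computed anew; they share one pattern of bonds with it: a carbon-carbon bond forms, a hydrogen-oxygen bond forms, a carbon-hydrogen bond breaks and a carbon-oxygen double bond becomes a single bond. Of a structure only the changing bonds, and which of them have an atom in common, decide on membership; 10 non-hydrogen atoms is the largest member's size. In this step two bonds form and one breaks, and the reacting atoms are C1, O6, C5 and H5. C1-C5 forms and joins the methyl carbon of the alcohol to the central carbon of the acid. C5-H5 breaks, and O6-H5 forms on the oxygen that was doubly bonded. C1-O6 drops to a single bond. At the saddle point these four atoms make a ring of four atoms. In the product, `C=CC(O)[CH2:5][C:1](O)(O)[OH:6]`, C1 bears three hydroxyl groups and C5, and C5 is now a methylene carbon. The two barriers told here count from the separated molecules; in this class two molecules meet at the saddle point; all at B3LYP-D3(BJ)/def2-SVP in the gas phase, the geometries and harmonic frequencies too. The energy that vibrations keep at absolute zero, the zero-point energy, differs between starting point and saddle point: that difference is added to the electronic barrier. With zero-point energy the barrier of this step reads 72.5 kcal/mol, in electronic energy 75.4 kcal/mol: they differ by the correction, -2.9 kcal/mol. -2.0 kcal/mol is the median correction over 86 of the class's steps, and -2.9 kcal/mol to -1.0 kcal/mol holds four in five of them; the step told here lies at the lower end of that range. An estimate for a further step of the class: its electronic barrier with 2.0 kcal/mol taken off, give or take 1.0 kcal/mol; at least four counted steps in five bear that out. For this step the median correction gives 73.4 kcal/mol, the computed barrier 72.5 kcal/mol: a gap of 0.9 kcal/mol, inside the margin.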